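A: On seeing `C[CH:1]([OH:8])C(O)(O)[C:6](=[O:5])O` set beside `C[C:1](=[O:8])C(O)(O)[CH:6](O)[OH:5]`, the forecaster thought of two hydrogens that would move at once around a ring. H1 was expected to travel from C1 to C6 like a hydride. H8 was expected to travel from O8 to O5 like a proton.

B: Read me the bonds off the drawing, so that we agree on the labels.

A: C6-H1 forms and O5-H8 forms. C1-H1 breaks and O8-H8 breaks. C1-O8 rises to a double bond, and C6-O5 drops to a single bond. The reacting atoms C1, H1, C6, O5, H8 and O8 form a ring of six atoms at the transition state.

B: And C6 is the carbon of the acid group. What did the forecaster make of that?

A: The forecaster reasoned that C6 would be a poor acceptor for a hydride, since its hydroxyl neighbour should stabilise the carbonyl group. It reasoned that the carbon between C1 and C6 would help only mildly at C6, and that it would work against positive character at C1.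

B: How did that lead to a place for the transition state?

A: The forecaster judged that the change from acid to hydrate would cost energy overall, so it expected a late transition state. The new bond to H1 should then be shorter than the old one at that point.

B: And the height?

A: The forecaster expected a high barrier, since a weak acceptor and two hydrogens in concert should both make the crossing costly.

B: Good. Then the geometry of the saddle point. Where does H1 sit?

A: On the side it leaves, the optimised structure has C1-H1 measuring 1.11 Å at the reactant end of the path, and then C1-H1 measuring 1.53 Å at the transition state. For this breaking bond, the forecast of 1.38 Å for C1-H1 was 0.15 Å too short, which counts as a hit.

B: And on the side it goes to?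

A: The calculation finds C6-H1 measuring 1.56 Å, on the way to C6-H1 measuring 1.11 Å at the product end of the path. The blind forecast of 1.34 Å for C6-H1 at the transition state was 0.22 Å too short.

B: What about the other hydrogen, H8, between the two oxygens?

A: There the saddle point shows O5-H8 measuring 1.14 Å and O8-H8 measuring 1.32 Å.

B: Lengths of bonds to carbon and to oxygen are awkward to set side by side. Are there bond orders?

A: Yes, with one convention: bond orders are Wiberg bond orders in the IAO basis and charges are IAO charges, at B3LYP-D3(BJ)/def2-SVP. For the hydrogen on its way between the carbons, C1-H1 has covered 57% of the way to its product bond order at the transition state, and C6-H1 has covered 42% of the way to its product bond order.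

B: And the pair at H8?

A: At the transition state, O8-H8 and O5-H8 are about equally far along. Over the whole ring, on average the four forming and breaking bonds stand at 55% of their change in bond order at the transition state.

B: Does the path show any pause between the two transfers?

A: Along the path the bonds change in one stage, and the computed measure is a synchronicity of 0.92 at the transition state.

B: So where does the transition state stand between the two ends?

A: On that question, the blind forecast that the transition state would be late does not hold: this is a central transition state.

B: Does H1 carry charge while it moves?

A: The calculation assigns H1 with a charge of 0.12 e at the reactant end of the path and H1 with a charge of -0.04 e at the transition state. Its old partner shows C1 with a charge of 0.09 e at the reactant end of the path and C1 with a charge of 0.27 e at the transition state.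

B: Now the energies. Under which convention?

A: For what comes next, energies are given in electronic energy at ωB97M-V/def2-TZVP//B3LYP-D3(BJ)/def2-SVP in the gas phase, unless something else is named, and a barrier is counted from the minimum at the reactant end of the path. Between the two ends the computed result is a reaction energy of 16.9 kcal/mol in electronic energy between the minima at the two ends of the path at ωB97M-V/def2-TZVP//B3LYP-D3(BJ)/def2-SVP in the gas phase.

B: And how high is the crossing itself?

A: The climb to the saddle point comes out as a barrier of 70.5 kcal/mol in electronic energy above the minimum at the reactant end of the path at ωB97M-V/def2-TZVP//B3LYP-D3(BJ)/def2-SVP in the gas phase. As to the height, the blind forecast of 45.0 kcal/mol for the barrier in electronic energy above the minimum at the reactant end of the path at ωB97M-V/def2-TZVP//B3LYP-D3(BJ)/def2-SVP in the gas phase was 25.5 kcal/mol too low.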